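The anion `C[Si](C)(C)C[C@H:7]([C:5](=[O:3])[O-:9])[N+:10](=[O:8])[O-:1]` has four groups on C7: one hydrogen, a carboxylate attached through C5, a nitro group attached through N10, and a methylene group that leads to a silicon atom bearing three methyl groups. The carboxylate carries its formal negative charge on O9, and N10 carries a formal positive charge beside O1, which is formally negative. The step as drawn is `C[Si](C)(C)C[C@H:7]([C:5](=[O:3])[O-:9])[N+:10](=[O:8])[O-:1]>>C[Si](C)(C)C/[CH:7]=[N+:10](/[O-:8])[O-:1].[C:5](=[O:3])=[O:9]`. The step drawn here, read from left to right, is a loss of carbon dioxide from a nitroacetate anion.

One bond breaks, C5-C7. In the drawing, O9-C5 rises to a double bond, C7-N10 rises to a double bond, and N10-O8 drops to a single bond. The two products are `C[Si](C)(C)C[CH:7]=[N+:10]([O-:8])[O-:1]`, with a carbon-nitrogen double bond at C7, and `O=C=O`.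

From these structures the forecaster reasoned that the electron pair left on C7 would move into the nitro group. It expected the negative charge to relocate from the carboxylate oxygens to O8 and O1. The forecaster expected the saddle point to need mainly a flattening at C7 and a lengthening of the carbon-carbon bond. It expected the silylmethyl group to lower the barrier slightly. The forecaster reasoned that carbon dioxide would be a very stable departing molecule. It expected the strong double bonds of carbon dioxide and the new carbon-nitrogen double bond to compensate for the broken single bond and the lost delocalization of the carboxylate. The step should therefore release energy overall.

Energies are given in electronic energy at ωB97M-V/def2-TZVP//B3LYP-D3(BJ)/ma-def2-SVP (with p functions on hydrogen) in a conductor-like polarizable continuum model of water and a barrier is counted from the reactant at its lowest located minimum, unless something else is named; the geometries were optimised in that medium too. Now the height of the climb. The step faces a 19.4 kcal/mol barrier above the reactant at its lowest located minimum, in electronic energy at ωB97M-V/def2-TZVP//B3LYP-D3(BJ)/ma-def2-SVP (with p functions on hydrogen) in a conductor-like polarizable continuum model of water. The blind forecast of 22.0 kcal/mol for the barrier in electronic energy above the reactant at its lowest located minimum at ωB97M-V/def2-TZVP//B3LYP-D3(BJ)/ma-def2-SVP (with p functions on hydrogen) in a conductor-like polarizable continuum model of water proved 2.6 kcal/mol too high.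

A second starting point lies on the path itself, and from it the calculation gives a 19.4 kcal/mol barrier above the minimum at the reactant end of the path, in electronic energy at ωB97M-V/def2-TZVP//B3LYP-D3(BJ)/ma-def2-SVP (with p functions on hydrogen) in a conductor-like polarizable continuum model of water.

The structures can stay fixed while the level changes. Keeping the structures of the saddle point and of the minima on both sides as B3LYP-D3(BJ)/ma-def2-SVP (with p functions on hydrogen) gave them, the barrier in electronic energy above the reactant at its lowest located minimum in a conductor-like polarizable continuum model of water is 15.6 kcal/mol at B3LYP-D3(BJ)/ma-def2-SVP (with p functions on hydrogen), 17.4 kcal/mol at M06-2X/def2-TZVP, 16.9 kcal/mol at PBE0-D3(BJ)/def2-TZVP and 19.4 kcal/mol at ωB97M-V/def2-TZVP.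

The medium comes last. The barrier, counted from the reactant at its lowest located minimum, rises by 4.3 kcal/mol on the way from the gas phase into a conductor-like polarizable continuum model of water, at B3LYP-D3(BJ)/ma-def2-SVP (with p functions on hydrogen), both on the geometries optimised in a conductor-like polarizable continuum model of water, in electronic energy. Two further media complete the comparison. The barrier, counted from the reactant at its lowest located minimum, rises by 3.9 kcal/mol on the way from the gas phase into a conductor-like polarizable continuum model of dichloromethane, at B3LYP-D3(BJ)/ma-def2-SVP (with p functions on hydrogen), both on the geometries optimised in a conductor-like polarizable continuum model of water, in electronic energy. The barrier, counted from the reactant at its lowest located minimum, rises by 4.2 kcal/mol on the way from the gas phase into a conductor-like polarizable continuum model of acetonitrile, at B3LYP-D3(BJ)/ma-def2-SVP (with p functions on hydrogen), both on the geometries optimised in a conductor-like polarizable continuum model of water, in electronic energy.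

The remaining question is where the step leads. The path closes with a reaction energy that comes to 12.4 kcal/mol between the minima at the two ends of the path, in electronic energy at ωB97M-V/def2-TZVP//B3LYP-D3(BJ)/ma-def2-SVP (with p functions on hydrogen) in a conductor-like polarizable continuum model of water. Beside it stands a reaction energy that comes to 11.0 kcal/mol between the minima at the two ends of the path, in electronic energy at B3LYP-D3(BJ)/ma-def2-SVP (with p functions on hydrogen) in a conductor-like polarizable continuum model of water. The final count is a reaction energy that comes to 15.3 kcal/mol between the separate, relaxed molecules of the two sides, in electronic energy at ωB97M-V/def2-TZVP//B3LYP-D3(BJ)/ma-def2-SVP (with p functions on hydrogen) in a conductor-like polarizable continuum model of water. The blind forecast of -4.0 kcal/mol for the reaction energy in electronic energy between the separate, relaxed molecules of the two sides at ωB97M-V/def2-TZVP//B3LYP-D3(BJ)/ma-def2-SVP (with p functions on hydrogen) in a conductor-like polarizable continuum model of water proved 19.3 kcal/mol too low.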